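Take the drawing and look at which groups sit on the reacting atoms: `C[C:6](=[CH2:5])[CH2:9][S@@:3](C)=[N:2]C(=O)c1ccccc1>>C[C:6]([CH2:5][N:2](C(=O)c1ccccc1)[S:3]C)=[CH2:9]`.

As drawn, from left to right, this step is a [2,3] rearrangement of an allyl sulfilimine to an N-allyl sulfenamide.

What do you see on the left? S3 carries a methyl group and is joined to C9 and, by a double bond, to N2. N2 carries a benzoyl group, with the carbonyl carbon directly on the nitrogen and the phenyl ring beyond it. C9 is a methylene carbon. Its neighbour C6 bears a methyl group and a double bond to C5, a methylene end. The molecule is a neutral sulfilimine, drawn with a defined configuration at S3.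

And on the right? The product is a sulfenamide. N2 has three partners there: C5, S3 and the benzoyl carbon. S3 has two: N2 and its methyl group.

Which bonds are new, and which are gone? C5-N2 forms, a new bond between the nitrogen and a methylene carbon. C9-S3 breaks, and the sulfur is parted from the allyl chain. The new bond and the broken one sit at different carbons: C5 and C9 are the two ends of the three-carbon unit, with C6 between them. Inside that unit, C6-C9 rises to a double bond and C5-C6 drops to a single bond. The bond between sulfur and nitrogen, drawn double on the left, is drawn single on the right, and the product carries no drawn configuration at S3.

Each reaction energy is taken between the reactant and the product, each at its lowest located minimum; the two levels differ in how the energy is computed, not in the structures: the geometries are those of B3LYP-D3(BJ)/def2-SVP; the energies are electronic, in the gas phase.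

For this step the calculation gives a reaction energy of -23.0 kcal/mol at B3LYP-D3(BJ)/def2-SVP and of -16.7 kcal/mol at ωB97M-V/def2-TZVP: the reaction energy shifts by +6.3 kcal/mol.

For this class (70 counted steps), the median shift is +6.8 kcal/mol and eight of ten fall between +5.8 kcal/mol and +8.2 kcal/mol; this step, one of those counted, lies inside that span.

Given a further step of the class, its reaction energy at B3LYP-D3(BJ)/def2-SVP plus 6.8 kcal/mol stands for the one at ωB97M-V/def2-TZVP, with a margin of 1.4 kcal/mol, as far as that span reaches from the median; it is the shift's spread that the margin measures: how near either level comes to the true value is another matter.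

On this step: -23.0 kcal/mol plus 6.8 kcal/mol gives -16.2 kcal/mol; the value computed at ωB97M-V/def2-TZVP is -16.7 kcal/mol, 0.5 kcal/mol away, inside the margin; taken over unchanged, the value at B3LYP-D3(BJ)/def2-SVP would lie 6.3 kcal/mol from the one at ωB97M-V/def2-TZVP.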